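`CN(C)C(=O)[C@@H:1]1[CH2:3][CH2:8][C:7]1=O`

Which of the bonds C1-C3, C8-C7, C1-C7 and C3-C8 break, and which gain double-bond character, in `CN(C)C(=O)[C@@H:1]1[CH2:3][CH2:8][C:7]1=O>>CN(C)C(=O)[CH:1]=[C:7]=O.[CH2:3]=[CH2:8]`? As drawn, from left to right, this step is a [2+2] cycloreversion of a cyclobutanone to a ketene and an alkene.

Begin on the left, with `CN(C)C(=O)[C@@H:1]1[CH2:3][CH2:8][C:7]1=O`. You have a four-membered ring of four carbon atoms, and one of those carbons bears a carbonyl oxygen. How are the ring atoms joined? Going round, C1 is bonded to C3, C3 to C8, C8 to C7, and C7 back to C1. C7 is the ketone carbon, double-bonded to its oxygen. C3 and C8 are methylene groups, each with two hydrogens. And C1? It carries one hydrogen and the dimethylamide group, whose carbonyl carbon stands directly on C1 and whose nitrogen bears two methyl groups. As drawn, C1 is a stereocentre.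

Now, what has to change? C1-C3 breaks, and C8-C7 breaks, in the same step. Look at where these two bonds lie: they are opposite sides of the ring. The other two sides are C1-C7 and C3-C8, and each of them rises to a double bond. The dimethylamide group and the carbon-hydrogen bonds take no part in these changes.

What do you have on the right? Two molecules stand there, and the ring is gone. One is ethene, `[CH2:3]=[CH2:8]`, built from C3 and C8 with their new double bond. The other is the ketene, `CN(C)C(=O)[CH:1]=[C:7]=O`, in which C7 bears two double bonds, one to C1 and one to its oxygen, while C1 bears its hydrogen and the dimethylamide group, and its drawn stereochemistry is gone.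

Both barriers count from the reactant at its lowest located minimum, at B3LYP-D3(BJ)/def2-SVP, with geometries and harmonic frequencies of that level, as an ideal gas at 298.15 K and 1 atm; in this class one molecule passes through the saddle point. The Gibbs free energy of activation is the electronic barrier plus the changes in zero-point energy and thermal enthalpy, plus the entropy term, which is minus the temperature times the change in entropy. A correction of -2.0 kcal/mol leads from 50.8 kcal/mol in electronic energy to 48.8 kcal/mol in free energy. Four in five of 44 counted reactions of the class show a correction from -2.7 kcal/mol to -1.4 kcal/mol, median -1.9 kcal/mol; here it lies inside that range. For a further reaction of the class: its electronic barrier less 1.9 kcal/mol, margin 0.8 kcal/mol: enough in at least four of five counted reactions. What the median correction gives here, 48.9 kcal/mol, misses the computed 48.8 kcal/mol by 0.1 kcal/mol: inside the margin.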